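`CC(C)(C)O[C@H:1]1[CH:4]=[CH:2][CH2:5]1>>CC(C)(C)O/[CH:1]=[CH:4]/[CH:2]=[CH2:5]`

`C1CC([C@@H:1]2[CH:4]=[CH:2][CH2:5]2)C1>>C1CC(/[CH:1]=[CH:4]/[CH:2]=[CH2:5])C1`

The two reactions shown share their class: either one, taken from left to right as drawn, is an electrocyclic ring opening of a cyclobutene.

Same in both: the left-hand side is a single substituted cyclobutene, the right-hand side a single open-chain diene. Going round the ring: C1, C4, C2, C5, and back to C1. In both members C1-C5 breaks, and the ring is gone. C4-C2, the ring's double bond, drops to a single bond. C1-C4 rises to a double bond, and C2-C5 rises to a double bond. The right-hand side reads as the chain C1, C4, C2, C5, with C5 as the methylene end and the C1-C4 double bond drawn trans. The one group that changes between members is the one on C1: tert-butoxy, attached through its oxygen, in the tert-butoxy member; cyclobutyl, attached through a ring carbon, in the cyclobutyl member. On both sides that group sits directly on C1, an atom whose bonds change.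

Both reaction energies are defined alike: the difference between the reactant and the product, each at its lowest located minimum, with the left-hand side subtracted; the structures of reactants and products were optimised once, at B3LYP-D3(BJ)/def2-SVP, and their harmonic frequencies come from that level too; a difference of 1.0 kcal/mol or less is too close to call; above that, the lower reaction energy is the more negative or less positive one; neither the level nor the medium changes: each number is a reaction energy at B3LYP-D3(BJ)/def2-SVP in the gas phase; in the free energies the temperature is 298.15 K and each molecule is an ideal gas at 1 atm.

In electronic energy the tert-butoxy member shows a reaction energy of -17.0 kcal/mol, the cyclobutyl member one of -13.8 kcal/mol; the difference comes to 3.2 kcal/mol, and the lower value belongs to the tert-butoxy member.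

For the reaction energy in free energy the calculation returns -19.1 kcal/mol for the tert-butoxy member and -15.4 kcal/mol for the cyclobutyl member, so that the tert-butoxy member lies 3.7 kcal/mol lower.

Subtracting the tert-butoxy member's reaction energy from the cyclobutyl member's gives the energy of a formal exchange: the cyclobutyl member's reaction forwards, the tert-butoxy member's backwards.

Between electronic energy and free energy the shifts in reaction energy are -2.1 kcal/mol for the tert-butoxy member, -1.6 kcal/mol for the cyclobutyl member; the difference between the two changes by 0.5 kcal/mol, from +3.2 kcal/mol to +3.7 kcal/mol.

For 177 counted pairs from 120 reactions of the class, signs aside, the median is 1.2 kcal/mol for a reaction energy's shift and 0.4 kcal/mol for a difference's change, and 0.7 kcal/mol bounds the change in eight pairs out of ten; ranking is possible in electronic energy for 114 pairs: in free energy the ranking comes out the same in 108, opposite in none, too close to call in 6; this pair was itself counted for the class.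

For one more pair from the class, estimate the difference in free energy by the one in electronic energy; eight times out of ten the two lie within 0.7 kcal/mol; the lower member stays the lower in 108 of 114 pairs that can be ranked; for a single reaction energy the median shift is 1.2 kcal/mol: at least twice a difference's 0.4 kcal/mol; agreement between the two settings is counted; the accuracy of the harmonic treatment is a separate matter.

This pair's own difference changes by 0.5 kcal/mol between the two settings, within the rule's 0.7 kcal/mol; and the tert-butoxy member keeps the lower reaction energy from electronic energy to free energy.

How often such an estimate holds was counted on some computed cases of the class; for further cases it may hold less often.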